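Here is the step, and your opening job is to read off what sits on the reacting atoms: `C[C:8](=[O:1])/[CH:2]=[C:6](/CC#N)[CH3:9]>>C/[C:8]([OH:1])=[CH:2]/[C:6](CC#N)=[CH2:9]`. C8 carries the carbonyl oxygen O1 and a methyl group. C2, next to it, carries one hydrogen and is joined by a double bond to C6. C6 carries the cyanomethyl group and the methyl carbon C9, and H9 is one of the hydrogens on C9. As drawn, from left to right, this step is a [1,5] sigmatropic shift of hydrogen from a methyl group, cis to the carbonyl group, to the oxygen of an enone or enal, giving a dienol.

Which bonds must change? H9-C9 breaks and H9-O1 forms. In the drawing C9-C6 rises to a double bond, C6-C2 drops to a single bond, C2-C8 rises to a double bond and C8-O1 drops to a single bond.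

What would you predict from these structures alone? The forecaster reasoned that the cost would lie in stretching the carbon-hydrogen bond of what it mistook for an unactivated methyl group (this methyl is in fact allylic), and it expected a dienol less stable than the conjugated ketone. The forecaster concluded that this would push the transition state toward the product side and make it late. It expected H9-C9 to break ahead of the forming H9-O1. The carbon skeleton should move smoothly with the hydrogen, which would give a single stage with one transition state. It also guessed a figure for the barrier of such a shift.

Now the calculation. For all that comes, energies are given in electronic energy at B3LYP-D3(BJ)/def2-SVP in the gas phase and a barrier is counted from the minimum at the reactant end of the path, unless something else is named. In the same way, by bond order is meant the Wiberg bond order in the IAO basis, by charge the IAO charge.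

Fix your eye on H9 and its two partners, C9 and O1: in the calculation, 6% into the stretch of the path in which the bonds change, the electronic energy at B3LYP-D3(BJ)/def2-SVP in the gas phase stands at 10.1 kcal/mol above the minimum at the reactant end of the path; H9-O1 is 1.81 Å long (bond order 0.05), H9-C9 is 1.10 Å long (0.87).

Where does the transition state lie? 43% of the stretch of the path in which the bonds change lies before the transition state. The blind forecast that the transition state would be late does not hold: early or late is judged here by the bond orders: on average the two forming and breaking bonds have come 54% of their way at the transition state (early under 40%, late over 60%), which makes it central; the place on the way, in per cent of the stretch, is a second measure.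

And do H9-C9 and H9-O1 change together or one after the other? At the transition state, H9-C9 and H9-O1 are about equally far along. H9-C9 is half changed at 41% of the stretch of the path in which the bonds change; H9-O1 is half changed at 42% of that stretch. As to the sequence of the two, the blind forecast that H9-C9 would change before H9-O1 along the path stays open: the calculation does not settle it.

How many stages does the path have? The forecast that the path would run in one stage holds: the path has a single stage.

How high is the climb to the transition state? The calculation gives a 30.7 kcal/mol barrier above the minimum at the reactant end of the path, in electronic energy at ωB97M-V/def2-TZVP//B3LYP-D3(BJ)/def2-SVP in the gas phase. Beside it stands a 27.6 kcal/mol barrier above the minimum at the reactant end of the path, in electronic energy at B3LYP-D3(BJ)/def2-SVP in the gas phase. The blind forecast of 41.0 kcal/mol for the barrier in electronic energy above the minimum at the reactant end of the path at B3LYP-D3(BJ)/def2-SVP in the gas phase lies 13.4 kcal/mol over the calculated value.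

Now look again at H9, C9 and O1 on the far side of the transition state: on the computed path, 93% into the stretch of the path in which the bonds change, the electronic energy at B3LYP-D3(BJ)/def2-SVP in the gas phase stands at 16.1 kcal/mol above the minimum at the reactant end of the path; H9-O1 is 0.98 Å long (bond order 0.77), H9-C9 is 1.88 Å long (0.07). The point at 93% of that stretch is not the path's end: its energy stands 4.9 kcal/mol above the minimum at the product end of the path. Finally, the step has a reaction energy that comes to 11.2 kcal/mol between the minima at the two ends of the path, in electronic energy at B3LYP-D3(BJ)/def2-SVP in the gas phase.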